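Two groups stand on the ring in `c1ccc(O[C@@H:2]2[CH2:7][C:4](c3ccccc3)=[N:9]2)cc1>>c1ccc(O/[CH:2]=[N:9]\[C:4](c2ccccc2)=[CH2:7])cc1`: a phenoxy group, joined through its oxygen to C2, and a phenyl group on C4. The reactant is a four-membered ring of three carbons and one nitrogen, with one double bond. That double bond joins C4 to N9. C2 carries one hydrogen besides the phenoxy oxygen, stands between N9 and C7, and is a stereocentre as drawn. C7 is a methylene carbon with no substituent of its own, and N9 bears no substituent either, so both groups stand on the ring's remaining two atoms. The ring opens at C7-C2, the one bond that breaks. C7-C4 rises to a double bond, which makes C7 the methylene end of an open chain. N9-C2 rises to a double bond, and C2 is a stereocentre no longer. C4-N9 drops to a single bond, and N9 now links the two new double bonds. Of this reaction's class 46 reactions are computed by us and summarised on a card (the numbers of one class's reactions, counted together); each is, as drawn, a four-electron ring opening of a 1-azetine; they all start from a 1-azetine with a methoxy or phenyl group at position 2 and a group at position 4, or a 4-methyl-1-azetine with a second group at position 4; where a reaction has more than one path, the card counts the one that forms the new carbon-nitrogen double bond in the (Z) form. All energies here are electronic, at ωB97M-V/def2-TZVP//B3LYP-D3(BJ)/def2-SVP in the gas phase, and a barrier is measured from the minimum at the reactant end of the path. The card's median barrier is 37.6 kcal/mol, and eight of ten of its barriers lie between 35.7 kcal/mol and 41.6 kcal/mol. Estimating each member by the median of all the others gives a mean absolute error of 1.8 kcal/mol, and 65% of the members come out within two kcal/mol. The other members' median gives this reaction 37.6 kcal/mol. The calculation on this reaction itself puts the barrier at 40.1 kcal/mol. That lies inside the span of the card's middle eight tenths. The estimate missed by 2.5 kcal/mol, too low; that is larger than the card's mean error of 1.8 kcal/mol. At the saddle point, in eight of ten of the card's reactions C7-C2 measures between 2.15 Å and 2.19 Å; the card's estimate is 2.17 Å, the calculated length 2.15 Å.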